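`CCC[C@@H:2]([SiH3:1])[C:9](C)=[O:7]`

Si1-O7 has to be made and Si1-C2 has to be broken in `CCC[C@@H:2]([SiH3:1])[C:9](C)=[O:7]>>CCC/[CH:2]=[C:9](/C)[O:7][SiH3:1]`. The step drawn here, read from left to right, is a 1,3-shift of a silyl group from carbon to oxygen.

Reading this as a synthetic chemist, I see a ketone on the left with a silyl group on the carbon next to the carbonyl, and a silyl enol ether on the right. Reactant and product are isomers: one molecule goes in, one molecule comes out, and the drawn step has the same atoms on both sides. There is no reagent, base or catalyst to keep track of.

Take the reactant atom by atom. C2 carries four different groups: one hydrogen, a straight propyl chain, the silyl group through Si1, and the carbonyl carbon C9. C2 is a stereocentre on the left, drawn with a defined configuration. C9 carries a methyl group and is joined to C2, and its double bond goes to O7. Si1 carries three hydrogens and is joined to C2. O7 has C9 as its one neighbour.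

Now the product. Si1 is joined to O7, and O7 is joined to C9, which gives the silyl ether link. Si1-C2 is lost and Si1-O7 forms, in the same step. C2-C9 rises to a double bond, and C9-O7 drops to a single bond. The hydrogen and the propyl chain stay on C2, the methyl group stays on C9, and the three hydrogens stay on Si1. C2 now has three neighbours and is a stereocentre no longer. The double bond between C2 and C9 is drawn with a defined geometry, with the propyl chain across from the methyl group and on the same side as O7.

The reacting atoms are Si1, C2, C9 and O7, and the propyl chain on C2 and the methyl group on C9 stand right next to them.

A bond's progress is the share made of its change in Wiberg bond order from end to end of the path; the energies, electronic, in the gas phase, at B3LYP-D3(BJ)/def2-SVP, count from the minimum at the reactant end of the path. The step has a barrier of 34.2 kcal/mol and a reaction energy of -5.3 kcal/mol. The saddle point has Si1-O7 at 1.93 Å (bond order 0.44) and Si1-C2 at 2.24 Å (bond order 0.41). There the two forming and breaking bonds have come 53% of their way on the mean; in its class, 171 steps computed alike, the median is 54% and eight of ten lie between 52% and 55%: this step lies at the lower edge of that span, within a point of its end. Up to a reaction energy of -7.8 kcal/mol, their median, these steps make up the more downhill half, with saddle points at a median of 53%; the other half at 55%: in this class the bonds have come less far at the saddle points of the more downhill steps; this step is of the less downhill half. Three classes computed alike, in the order of their median reaction energies, each with that median and with the median of how far the bonds have come at its saddle points: 47 steps of the kind an oxidation of a sulfoxide to a sulfone by a peracid: -64.1 kcal/mol, 24%; 206 steps of the kind a propargyl Claisen-type [3,3]-sigmatropic rearrangement to an allene: -23.6 kcal/mol, 39%; this step's own class, 171 steps: -7.8 kcal/mol, 54%. A next step of this step's class has 2 points to allow for around the class's median: eight of ten or more of its steps keep within that; less far the more downhill that next step is.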